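`N[NH:2][CH2:8][C:7](=O)O.[CH2:1]=[CH2:5]`

Let us begin with the board. On the left, N2 carries an amino group, the hydrogen H2 and the methylene carbon C8, and C8 in turn carries the carboxyl carbon C7. The other partner is ethylene, two methylene ends C1 and C5 joined by a double bond, with nothing else attached. The whole change as drawn is `N[NH:2][CH2:8][C:7](=O)O.[CH2:1]=[CH2:5]>>N[N:2]([C:7](=O)O)[CH2:8][CH2:5][CH3:1]`.

Reading across, we see three bonds form: C1-H2, N2-C7 and C8-C5. Two break: N2-H2 and C8-C7. C5-C1 drops to a single bond. So H2 ends up on C1, the carboxyl group moves from C8 to N2, and C8, C5 and C1 make a chain of three carbons.

What should happen first? From the structures one would expect the hydrogen to lead. The forecaster reasoned that N2-H2 would loosen toward C1 and that this would turn N2 into a nucleophile. N2 should then reach for C7, and only with that attack under way would C8-C7 lengthen. The forecaster concluded that N2-H2 would change before C8-C7. The forecaster expected a late transition state, with the hydrogen largely transferred and the carbon skeleton still rearranging. The forecaster argued that the hydrogen transfer and the carboxyl shift were distinct motions through one saddle, and that the path should run in two stages. The forecaster reasoned that an unactivated alkene would offer no help, and it judged the barrier accordingly.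

Now we walk the path from the reactant end, and we need two conventions. Barriers are counted from the complex of the two partners; unless something else is named they are given in electronic energy, in the gas phase, at B3LYP-D3(BJ)/def2-SVP. For the bonds, by bond order is meant the Wiberg bond order in the IAO basis, by charge the IAO charge.

Take H2 and C7 on the way up: at 24% of the stretch of the path in which the bonds change the electronic energy at B3LYP-D3(BJ)/def2-SVP in the gas phase is 74.7 kcal/mol above the complex of the two partners, with C1-H2 at 1.23 Å (bond order 0.64), N2-C7 at 2.06 Å (0.16), C8-C5 at 2.34 Å (0.21), N2-H2 at 1.59 Å (0.29), C8-C7 at 1.67 Å (0.71).

Where does the transition state lie? The transition state comes at 34% of the stretch of the path in which the bonds change. The blind forecast that the transition state would be late does not hold: the several forming and breaking bonds have made 53% of their change in bond order at the transition state, on average: by that measure (under 40% early, over 60% late) it is central; where it lies on the way, in per cent of the stretch, is another measure.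

How high is it? The calculation gives a barrier of 89.7 kcal/mol in electronic energy above the complex of the two partners at ωB97M-V/def2-TZVP//B3LYP-D3(BJ)/def2-SVP in the gas phase. Beside it stands a barrier of 79.4 kcal/mol in electronic energy above the complex of the two partners at B3LYP-D3(BJ)/def2-SVP in the gas phase. The blind forecast of 75.0 kcal/mol for the barrier in electronic energy above the complex of the two partners at B3LYP-D3(BJ)/def2-SVP in the gas phase lies 4.4 kcal/mol under the calculated value.

Do the bonds change together or one after the other? Along the path N2-H2 and C1-H2 change together, and along the path C8-C5 lags behind N2-H2. For the two bonds that break, the blind forecast that N2-H2 would change before C8-C7 along the path holds: along the path C8-C7 lags behind N2-H2. The forecast that the path would run in two stages does not hold: the path runs in one stage.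

Past the saddle we stay with the forming bonds. For C8-C5 and N2-C7 we now find that at 99% of the stretch of the path in which the bonds change the electronic energy at B3LYP-D3(BJ)/def2-SVP in the gas phase is 7.2 kcal/mol below the complex of the two partners, with C1-H2 at 1.10 Å (bond order 0.95), N2-C7 at 1.58 Å (0.87), C8-C5 at 1.54 Å (1.00), N2-H2 at 2.35 Å (0.01), C8-C7 at 2.26 Å (0.02). At 99% of that stretch the path is not yet at its end: the energy there lies 31.3 kcal/mol above the minimum at the product end of the path. The whole path has a -38.5 kcal/mol reaction energy in electronic energy between the minima at the two ends of the path at B3LYP-D3(BJ)/def2-SVP in the gas phase.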